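In the thiosulfinate `C[S@@:8](=[O:5])[S:3][CH2:4]c1ncco1`, a methyl group sits on the sulfur S8, which also carries the oxygen O5 and is drawn with a defined configuration. The second sulfur, S3, links S8 to the methylene carbon C4, and C4 bears an oxazole ring through the ring carbon that stands between the ring nitrogen and the ring oxygen. The whole step as drawn is `C[S@@:8](=[O:5])[S:3][CH2:4]c1ncco1>>C[S:8][OH:5].c1coc([CH:4]=[S:3])n1`. The step drawn here, read from left to right, is a syn elimination of a thiosulfinate over five centres, giving a thiocarbonyl compound and a sulfenic acid. The product side holds the sulfenic acid `C[S:8][OH:5]` and the thiocarbonyl compound `c1coc([CH:4]=[S:3])n1`. The hydrogen H4, drawn on C4 in the reactant, is drawn on O5 in the sulfenic acid: H4-O5 is the new bond, and H4-C4 is lost. S3-S8 breaks as well, and this is the cut that separates the two product molecules, with S8 in the sulfenic acid and S3 in the thiocarbonyl compound. The stereocentre drawn at S8 in the reactant is gone in the sulfenic acid. C4-S3 rises to a double bond, and this is the thiocarbonyl group, with the oxazole ring attached directly at C4. S8-O5 drops to a single bond, and O5, bearing H4, is the oxygen of the hydroxyl group of the acid. The level is B3LYP-D3(BJ)/def2-SVP in the gas phase, for geometries and harmonic frequencies too; the two reaction energies told here are taken between the separate, relaxed molecules of the two sides, as the product side's energy less the reactant side's; the class is one in which one molecule becomes two. In electronic energy the reaction energy is 16.2 kcal/mol, with zero-point energy 14.0 kcal/mol: this step's correction comes to -2.2 kcal/mol. Zero-point energy is what vibrations hold even at absolute zero; where one molecule splits, some of its vibrations turn into translation and rotation of the two parts, which takes from the product side's zero-point energy. Class aside, over 8,144 computed steps in which one molecule becomes two, none larger than 24 non-hydrogen atoms, the median correction is -3.8 kcal/mol, four in five from -5.0 kcal/mol to -2.4 kcal/mol; a step of an unknown class can go by this: take 3.8 kcal/mol off its electronic reaction energy, give or take 1.4 kcal/mol. For the 83 steps counted in this class alone the correction has a median of -2.5 kcal/mol and spans -2.8 kcal/mol to -2.0 kcal/mol in four cases of five; this step's own correction lies inside that range. The finer rule puts the reaction energy with zero-point energy of a further step of the class at its electronic reaction energy less 2.5 kcal/mol, margin 0.5 kcal/mol, that range's farthest reach from its median; both margins are on the correction between the two kinds of energy, neither on the level's own error. The coarser rule, worked on this step, gives 12.4 kcal/mol where the calculation has 14.0 kcal/mol: 1.6 kcal/mol apart, outside the coarser rule's margin of 1.4 kcal/mol. With the class known, 16.2 kcal/mol less 2.5 kcal/mol comes to 13.7 kcal/mol, which leaves 0.3 kcal/mol to the computed 14.0 kcal/mol, inside the class's margin of 0.5 kcal/mol; on this step the class's rule is the closer of the two.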